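The first thought on seeing `COC(=O)[N-:6]/[N+:5](C)=[N:9]/C.CO[CH:8]=[CH2:1]>>COC(=O)[N:6]1[N:5](C)[N:9](C)[CH2:1][C@H:8]1OC` would be of a nitrogen dipole whose negative end N6 shares its charge with the ester carbonyl.

The step drawn here, read from left to right, is a 1,3-dipolar cycloaddition of an azimine to an alkene.

Partner A is `C/[N:9]=[N+:5](\C)[N-:6]C(=O)OC`, which bears N5, N6 and N9, and partner B is `[CH2:1]=[CH:8]OC`, which bears C1 and C8.

What must change can be read off the drawing. N5 bears a methyl group and the formal positive charge, N9 bears the other methyl group, and N6 bears the ester group with the formal negative charge. C8 bears the methoxy group, and C1 is the methylene end of the alkene. N9-C1 forms and N6-C8 forms, and a ring of five atoms closes: N6, N5, N9, C1 and C8. N9-N5 drops to a single bond, and C1-C8 drops to a single bond.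

How should the two new bonds compare at the saddle point? The forecaster reasoned that partner B would donate from its terminal carbon C1. It expected the electrophilic terminus N9 to accept that donation, which should make N9-C1 the shorter forming bond. The forecaster argued that the ester would leave N6 the less nucleophilic end. It expected the methoxy oxygen to help C8 carry a developing positive charge, and N6-C8 should stay the longer, stretched bond.

Where on the path should the saddle point lie? The forecaster judged the closing of a saturated ring to be exothermic, and it expected an early transition state.

How high should the barrier be? The forecaster thought the pairing of a polarizable dipole with a strongly donating alkene favourable. It expected some cost from the ester conjugation at N6 and from the two methyl groups and the methoxy group. The complex of the two partners would itself gain some stabilisation, and the forecaster counted the barrier from there.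

What carries the atoms across the saddle point? The optimised structure has a single imaginary frequency of 306i cm-1, and N9-C1 makes up 73% of the stretching of the two forming bonds in the imaginary mode. N6-C8 makes up 27% of the stretching of the two forming bonds in the imaginary mode. Along the path the bonds change in one stage.

Now the distance at the methylene end. The optimised structure has N9-C1 measuring 2.07 Å at the transition state, and the path finishes with N9-C1 measuring 1.45 Å at the product end of the path. The blind forecast of 2.05 Å for N9-C1 at the transition state proved 0.02 Å too short, which counts as a hit.

At the other end of the new ring the calculation has N6-C8 measuring 2.27 Å, and the path finishes with N6-C8 measuring 1.47 Å at the product end of the path. The blind forecast of 2.45 Å for N6-C8 at the transition state proved 0.18 Å too long.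

Lengths leave open how much bonding has developed. Charges are IAO charges and bond orders are Wiberg bond orders in the IAO basis, at B3LYP-D3(BJ)/def2-SVP. The two new contacts stand at a bond order of 0.42 for N9-C1 at the transition state and a bond order of 0.25 for N6-C8. Three bonds of the partners stand at a bond order of 1.33 for N9-N5, a bond order of 1.43 for C1-C8 and a bond order of 1.15 for N5-N6. N9-C1 has covered 42% of the way to its product bond order, and N6-C8 has covered 27% of the way to its product bond order. On average the two forming bonds stand at 34% of their change in bond order, with a synchronicity of 0.78 at the transition state. The blind forecast that the transition state would be early holds: the transition state is early.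

How much charge has passed between the partners by this point? Partner A has taken up 0.18 e of charge at the transition state, and partner B has given up 0.18 e of charge at the transition state.

Energy comes next. The setting, unless another is named: electronic energy, ωB97M-V/def2-TZVP//B3LYP-D3(BJ)/def2-SVP, the gas phase, with a barrier measured from the complex of the two partners. The path computed for this step runs through the exo saddle point. The whole step carries a -36.0 kcal/mol reaction energy between the minima at the two ends of the path, in electronic energy at ωB97M-V/def2-TZVP//B3LYP-D3(BJ)/def2-SVP in the gas phase.

Which pair of frontier orbitals stands closer? The gap from the HOMO of partner A to the LUMO of partner B at B3LYP-D3(BJ)/def2-SVP, 7.2 eV, is larger than the gap from the HOMO of partner B to the LUMO of partner A at B3LYP-D3(BJ)/def2-SVP, 4.1 eV.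

What does the change of shape cost each partner? The electronic distortion energy of partner A at B3LYP-D3(BJ)/def2-SVP in the gas phase, 14.9 kcal/mol, is larger than that of partner B, 10.0 kcal/mol. Against that stands an electronic interaction energy of -17.8 kcal/mol between the two distorted partners at the transition state at B3LYP-D3(BJ)/def2-SVP in the gas phase. The 14.9 kcal/mol of electronic energy to distort partner A, the 10.0 kcal/mol of electronic energy to distort partner B and the electronic interaction energy of -17.8 kcal/mol between them add up to the barrier of 7.1 kcal/mol in electronic energy above the separated molecules at B3LYP-D3(BJ)/def2-SVP in the gas phase.

The climb itself comes out as a barrier of 18.6 kcal/mol above the complex of the two partners, in electronic energy at ωB97M-V/def2-TZVP//B3LYP-D3(BJ)/def2-SVP in the gas phase. The blind forecast of 14.0 kcal/mol for the barrier in electronic energy above the complex of the two partners at ωB97M-V/def2-TZVP//B3LYP-D3(BJ)/def2-SVP in the gas phase proved 4.6 kcal/mol too low.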